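Drawn as `Br[C:2]([CH:8]=[CH2:5])=[CH2:4].FC[CH:9]=[O:1]>>FC[C@@H:9]1[CH2:4][C:2](Br)=[CH:8][CH2:5][O:1]1`, the bromo member carries a bromine on C2, the atom next to the diene end C4, and a fluoromethyl group on C9, the aldehyde carbon. The trimethylsiloxy member puts a trimethylsiloxy group on the same atom, bound through its oxygen, in the diene `C=CC(=C)O[Si](C)(C)C`, and it keeps the aldehyde `O=CCF`.

Two bonds form, C4-C9 and C5-O1, and they close a ring of six atoms. C2-C8 rises to a double bond, while C4-C2, C8-C5 and C9-O1 each drop to a single bond. The varied group therefore stands beside a reacting atom, on a carbon that forms no new bond.

What should that one group do? The forecaster reasoned that the diene would supply the electrons and that the aldehyde would take them up. It reasoned that the fluoromethyl group would make the aldehyde more electron-poor still. The barrier should depend on how strongly the group on C2 would raise the electron density of the diene, above all at C4. The forecaster judged the trimethylsiloxy group a powerful donor that would concentrate density at C4. The forecaster judged the bromo group a weak donor that would also pull density away inductively. The forecaster expected the trimethylsiloxy member to have the lower barrier and guessed the size of the gap.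

What follows is electronic energy at ωB97M-V/def2-TZVP on geometries from B3LYP-D3(BJ)/def2-SVP in the gas phase, with each barrier counted from the separated molecules, wherever nothing else is named. The blind forecast that the trimethylsiloxy member would have the lower barrier holds: the barrier in electronic energy above the separated molecules at ωB97M-V/def2-TZVP//B3LYP-D3(BJ)/def2-SVP in the gas phase for the trimethylsiloxy member, 17.8 kcal/mol, is lower than that for the bromo member, 21.3 kcal/mol. On the size of the gap, the blind forecast of 6.0 kcal/mol for the gap by which the trimethylsiloxy member would lie below the other, both barriers taken in electronic energy above the separated molecules at ωB97M-V/def2-TZVP//B3LYP-D3(BJ)/def2-SVP in the gas phase, came out 2.5 kcal/mol too large.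

From the bromo member to the trimethylsiloxy member, the barrier in electronic energy above the separated molecules at ωB97M-V/def2-TZVP//B3LYP-D3(BJ)/def2-SVP in the gas phase of the trimethylsiloxy member lies 3.5 kcal/mol below that of the bromo member.

What do the two transition states look like? In both members the reacting atoms form a ring of six atoms at the transition state, on an endo path. By bond order is meant the Wiberg bond order in the IAO basis, at B3LYP-D3(BJ)/def2-SVP.

The question begins at C4, beside the group on C2. For the bond closing there, the share of its change in bond order that C4-C9 has made at the transition state of the bromo member, 47%, is smaller than that at the transition state of the trimethylsiloxy member, 56%. At the other end of the diene, the share of its change in bond order that C5-O1 has made at the transition state of the trimethylsiloxy member, 24%, is smaller than that at the transition state of the bromo member, 33%. Within the siloxy diene's own transition state, C4-C9 is further along than C5-O1 at the transition state of the trimethylsiloxy member.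

How do the two forming bonds compare as a pair? The mean share of their change in bond order that the two forming bonds have made at the transition state of the bromo member, 40%, and that at the transition state of the trimethylsiloxy member, 40%, are about the same. On how evenly they change, the synchronicity at the transition state of the bromo member, 0.83, is larger than that at the transition state of the trimethylsiloxy member, 0.61. As for the place of the saddle point on the path, the transition state is central in both members.

Where does the step end? The reaction energy in electronic energy between the separate, relaxed molecules of the two sides at ωB97M-V/def2-TZVP//B3LYP-D3(BJ)/def2-SVP in the gas phase for the bromo member, -31.0 kcal/mol, is lower than that for the trimethylsiloxy member, -28.4 kcal/mol.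

A second pair of barriers closes the account: the barrier in electronic energy above the separated molecules at B3LYP-D3(BJ)/def2-SVP in the gas phase for the trimethylsiloxy member, 9.7 kcal/mol, is lower than that for the bromo member, 15.1 kcal/mol.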